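`COC[C:6]#[N+:1][N-:3][C:5](C)=[O:7]`

Start with the bonds that have to be made and broken, and take them from the two structures: C6-O7 is to be made, while C6-N1, N3-C5 and C5-O7 are kept and change their order in `COC[C:6]#[N+:1][N-:3][C:5](C)=[O:7]>>COC[c:6]1[n:1][n:3][c:5](C)[o:7]1`. The step drawn here, read from left to right, is a ring closure of an N-acyl nitrile imine to a 1,3,4-oxadiazole. Does any bond have to break outright? None does: every bond of the reactant is still there in the product, and no atom leaves.

What are you looking at on the left? It is an open chain with two formal charges. At one end, C6 carries a methoxymethyl group: a methylene carbon, then an ether oxygen, then a methyl group. C6 is drawn with a triple bond to N1, and N1 bears the formal positive charge. N1 is joined to N3, which bears the formal negative charge. N3 in turn carries the acetyl group: C5 holds a methyl group and a double bond to O7.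

Which atoms have to meet? Look at the two ends of that chain. C6 and O7 have no bond between them in the reactant, and each stands at an end of the reacting stretch.

What is new on the right? The product is `COC[c:6]1[n:1][n:3][c:5](C)[o:7]1`, and the new C6-O7 bond closes its ring. That ring is five-membered and carries no formal charges. O7 is now bonded to both C5 and C6, and C5-O7 drops to a single bond. In the Kekulé drawing of the ring, N3-C5 rises to a double bond and C6-N1 is a double bond in place of the triple one. C6 still bears the methoxymethyl group, and C5 still bears its methyl group.

Electronic energies in the gas phase, barriers from the reactant at its lowest located minimum; both levels on geometries from B3LYP-D3(BJ)/def2-SVP. Between M06-2X/def2-TZVP and ωB97M-V/def2-TZVP this step's barrier moves by -3.1 kcal/mol: from 7.0 kcal/mol to 3.9 kcal/mol. Among the 97 steps of its class computed alike the median move is -3.2 kcal/mol; between -3.4 kcal/mol and -3.1 kcal/mol lie eight of ten: this step lies at the upper edge of that span. Add the class's median to a barrier at M06-2X/def2-TZVP: in eight of ten or more of these steps the sum lay within 0.2 kcal/mol of the barrier at ωB97M-V/def2-TZVP; on a next step of the class allow for as much. For this step the sum is 3.8 kcal/mol and the barrier at ωB97M-V/def2-TZVP 3.9 kcal/mol: 0.1 kcal/mol apart, within the allowance; taken as it is, the barrier at M06-2X/def2-TZVP misses that at ωB97M-V/def2-TZVP by 3.1 kcal/mol; this step is one of the 97 steps counted.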